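How high is the barrier when the trifluoromethyl radical adds to this ring, and how far apart are the two reacting carbons at the saddle point?

The forecaster saw the structures and the bonds that change, and it saw no number from the calculation. This is the reaction it had in front of it: `[cH:2]1[cH:4]nc(n[c:6]1Nc1c(cc(-c2cncnc2)cc1F)F)Nc1ccc(cc1)C#N.F[C:9](F)F>>F[C:9](F)(F)[C@H:2]1[C:6](Nc2c(cc(-c3cncnc3)cc2F)F)N=C(Nc2ccc(cc2)C#N)N=[CH:4]1`. In kind, the step is an attack of a small carbon radical on a carbon of a six-membered aromatic ring. C9 of the trifluoromethyl radical bonds to C2, the ring carbon of the substrate between C4 and C6. C2-C9 forms, and in the product as drawn C2-C6 and C4-C2 are single bonds. The product is drawn as a radical at C6.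

The forecaster reasoned that C2 should be the most electron-rich carbon of the ring, with the amino groups pushing density onto it. It judged the trifluoromethyl radical to be strongly electrophilic and well matched to this site. The forecaster expected polar charge transfer from the ring to the radical to stabilise the transition state. It thought the cyano-bearing aryl group and the fluorinated aryl ring would weaken this effect slightly. The forecaster concluded that the new carbon-carbon bond should pay for what the ring gives up. The step should be clearly exothermic, and that should make the transition state early, with a long C2-C9 distance. The forecaster reasoned that the free energy barrier should be almost entirely entropic, since two separate species would become one.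

Now the calculation. The neural network potential OrbMol v2 produced energies and coordinates. One convention applies here: gas-phase free energy (low modes after Grimme, 298 K, 1 atm) is meant, counted from the separate molecules.

Take the ring first. The calculation yields C2-C6 of length 1.41 Å at the start of the path and C4-C2 measuring 1.37 Å at the reactant end. Next to them stand C2-C6 measuring 1.43 Å at the saddle point and C4-C2 measuring 1.39 Å at the saddle point. Then come C2-C6 measuring 1.51 Å at the product end of the path and C4-C2 measuring 1.50 Å at the product end of the path.

The new bond has C2-C9 measuring 1.53 Å at the product end of the path, beside C2-C9 of length 2.23 Å at the transition state. The forecast of 2.40 Å for C2-C9 proved 0.17 Å too long.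

Energies remain. The computed balance of the step is a reaction energy of -11.4 kcal/mol between the isolated, relaxed molecules of the two sides. The height you asked about is a 13.6 kcal/mol barrier. The blind forecast of 10.0 kcal/mol for the barrier turned out 3.6 kcal/mol too low. The path began from one starting conformer. The potential imitates ωB97M-V with def2-TZVPD. To agree with DFT on steps of this kind, the energy of the separated reactants was raised by four tenths of a kcal/mol.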